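Exam question: for the step `N#C[C:3]#[C:4][CH2:7][B:8]1OCCO1.C1CC1[CH:5]=[O:2]>>N#C[C:3](=[C:4]=[CH2:7])[C@H:5](C1CC1)[O:2][B:8]1OCCO1`, what has to change, what does the transition state look like, and how high is the barrier?

C3 carries the cyano group and is triple-bonded to C4. C4 is joined to the methylene carbon C7, and C7 to B8, whose other two bonds go to oxygens linked by a two-carbon bridge. On the other side, C5 is a carbonyl carbon with a cyclopropyl group and one hydrogen, double-bonded to O2. Partner A is `N#C[C:3]#[C:4][CH2:7][B:8]1OCCO1`, which bears C3, C4, C7 and B8, and partner B is `[O:2]=[CH:5]C1CC1`, which bears O2 and C5. As drawn, from left to right, this step is a propargylboration of an aldehyde, in which the far end of the triple bond takes the carbonyl carbon over a ring of six.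

In the product, C3 is bonded to the cyano group, to C4 and to C5, C4 is double-bonded to both C3 and C7, and O2 links C5 to B8. Two bonds form, C3-C5 and B8-O2, and one breaks, C7-B8. Meanwhile C3-C4 drops to a double bond, C4-C7 rises to a double bond and O2-C5 drops to a single bond. Do the three forming and breaking bonds move at one pace, and which partner gives electrons?

At the transition state the reacting atoms form a ring of six: C3, C4, C7, B8, O2 and C5. The optimised structure has C3-C5 at 2.16 Å and B8-O2 at 1.47 Å and C7-B8 at 1.88 Å at the transition state. The reactant end has C7-B8 at 1.59 Å at the reactant end of the path, and the product end has C3-C5 at 1.54 Å at the product end of the path and B8-O2 at 1.36 Å.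

Charges are IAO charges and bond orders are Wiberg bond orders in the IAO basis, at B3LYP-D3(BJ)/def2-SVP. How far has each bond come? B8-O2 has covered 71% of the way to its product bond order at the transition state, while C3-C5 has covered 35% of the way to its product bond order. In the breaking bond, C7-B8 has covered 46% of the way to its product bond order. At the transition state, C3-C5 is less advanced than B8-O2, and at the transition state, C7-B8 is less advanced than B8-O2. On average the three forming and breaking bonds stand at 51% of their change in bond order at the transition state, and the saddle point is central.

Now the direction of electron flow. Partner B has given up 0.16 e of charge at the transition state, and partner A has taken up 0.16 e of charge at the transition state. The carbonyl oxygen shows O2 with a charge of -0.42 e at the reactant end of the path and O2 with a charge of -0.32 e at the transition state.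

The remaining questions concern energy. Energies are given in free energy (low modes after Grimme, 1 M) at ωB97M-V/def2-TZVP//B3LYP-D3(BJ)/def2-SVP in the gas phase and a barrier is counted from the complex of the two partners, unless something else is named. What does it cost to bend each partner into shape? The calculation finds 61.2 kcal/mol of electronic energy to distort partner A into its transition-state shape at B3LYP-D3(BJ)/def2-SVP in the gas phase. Beside it stands 11.6 kcal/mol of electronic energy to distort partner B into its transition-state shape at B3LYP-D3(BJ)/def2-SVP in the gas phase. Against these costs comes an electronic interaction energy of -71.0 kcal/mol between the two distorted partners at the transition state at B3LYP-D3(BJ)/def2-SVP in the gas phase.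

How high is the barrier? The answer is a barrier of 17.8 kcal/mol at ωB97M-V/def2-TZVP//B3LYP-D3(BJ)/def2-SVP in the gas phase, in free energy (low modes after Grimme, 1 M), above the complex of the two partners. Where does the step end? It closes with a -25.3 kcal/mol reaction energy at ωB97M-V/def2-TZVP//B3LYP-D3(BJ)/def2-SVP in the gas phase, in free energy (low modes after Grimme, 1 M), between the minima at the two ends of the path.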